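Read by atom label, the bonds to make in `C/[N+:7]([CH2-:3])=[CH:4]\[C:1](C)=O.COC[C:8]#[C:9]C>>COC[C:8]1=[C:9](C)[CH2:3][N:7](C)[C@@H:4]1[C:1](C)=O` are C4-C8 and C3-C9. The step drawn here, read from left to right, is a 1,3-dipolar cycloaddition of an azomethine ylide to an alkyne. The ylide is a chain of three atoms, C3, N7 and C4. C3 is a methylene end that carries the formal negative charge. N7 carries the formal positive charge and a methyl group, and it is double-bonded to C4. C4 holds one hydrogen and an acetyl group, whose carbonyl carbon is C1. The two ends of the alkyne differ: C8 bears a methoxymethyl group and C9 a methyl group. The pairing puts the acetyl-bearing end of the ylide on the methoxymethyl-bearing end of the alkyne. No bond breaks outright. C8-C9 drops to a double bond, and the double bond on N7 is a single bond in the product, where neither formal charge remains. The product is a five-membered ring containing the nitrogen, with C8-C9 as its one double bond. C4 is drawn as a stereocentre, with its hydrogen, the acetyl group, N7 and C8 around it. Every barrier is taken from the separated molecules; the structures are the gas-phase ones throughout, and a solvent model is laid on them in single-point calculations; all barriers rest on electronic energies from B3LYP-D3(BJ)/def2-SVP. The barrier of this step is 2.1 kcal/mol in the gas phase, 3.4 kcal/mol in a conductor-like polarizable continuum model of toluene: the change of medium shifts the barrier by +1.3 kcal/mol. In the class as counted, 208 steps, the same change of medium shifts the barrier by +1.5 kcal/mol in the median, and by +1.0 kcal/mol to +1.8 kcal/mol in eight of ten; this step is one of the counted; it lies within that span. When a further step of the class is taken up, the barrier in the conductor-like model of toluene is estimated as the one in the gas phase plus 1.5 kcal/mol, plus or minus 0.5 kcal/mol, the farthest that the span runs from its median; that margin is on the change of medium alone. This step's barrier by the rule is 2.1 kcal/mol plus 1.5 kcal/mol, which is 3.6 kcal/mol, beside 3.4 kcal/mol computed in the conductor-like model of toluene, so that 0.2 kcal/mol lies between the two, inside the margin; the barrier in the gas phase, left as it is, lies 1.3 kcal/mol from the value computed in the conductor-like model of toluene.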